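Look at the two molecules with me, starting from what is drawn. In `Cl[C:3]#[N+:7][N-:2]c1ccccc1` the carbon C3 carries a chlorine atom and is triply bonded to N7, which bears the formal positive charge. Next to it stands N2, with the formal negative charge and a phenyl ring. In `C[C:5]#[C:1]C=O` the triple bond runs between C5, which bears a methyl group, and C1, which bears the aldehyde group. What has to happen to reach `C[c:5]1[c:3](Cl)[n:7][n:2](-c2ccccc2)[c:1]1C=O`? C3-C5 forms and N2-C1 forms, so a ring of five atoms closes, with chlorine, methyl and aldehyde on neighbouring ring carbons and the phenyl group still on N2.

Now you ask how high the barrier is. Which barrier do you mean, though? In what kind of energy, and counted from where? We need a convention: unless something else is named, an energy here is an electronic energy at ωB97M-V/def2-TZVP on geometries from B3LYP-D3(BJ)/def2-SVP in the gas phase, and a barrier is counted from the separated molecules.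

In that convention the saddle point stands for a 2.1 kcal/mol barrier in electronic energy above the separated molecules at ωB97M-V/def2-TZVP//B3LYP-D3(BJ)/def2-SVP in the gas phase.

Move on through the kinds of energy. Zero-point energy is the vibrational energy that a molecule keeps even in its lowest vibrational state. What does it do here? In the calculation, going from electronic energy to electronic energy with zero-point energy at B3LYP-D3(BJ)/def2-SVP in the gas phase moves the barrier, counted from the separated molecules, by 0.9 kcal/mol, which counts as about the same. And the enthalpy? Here going from electronic energy to enthalpy at B3LYP-D3(BJ)/def2-SVP in the gas phase moves the barrier, counted from the separated molecules, by 0.5 kcal/mol, which counts as about the same. The free energy is the next kind, and the computed result for the same saddle point is a 16.2 kcal/mol barrier in free energy (harmonic, 1 atm) above the separated molecules at ωB97M-V/def2-TZVP//B3LYP-D3(BJ)/def2-SVP in the gas phase. Treat the low modes differently and you get a 16.6 kcal/mol barrier in free energy (low modes after Grimme, 1 atm) above the separated molecules at ωB97M-V/def2-TZVP//B3LYP-D3(BJ)/def2-SVP in the gas phase. Change the standard state of the harmonic value and you have a 14.3 kcal/mol barrier in free energy (harmonic, 1 M) above the separated molecules at ωB97M-V/def2-TZVP//B3LYP-D3(BJ)/def2-SVP in the gas phase.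

That leaves the starting point of the count. From where else may you count, when two molecules meet? How far apart do the two zeros lie? For this pair, counted from the complex of the two partners the barrier in electronic energy at B3LYP-D3(BJ)/def2-SVP in the gas phase is 7.1 kcal/mol higher than counted from the separated molecules. The depth of the complex is no sharp number here: in a double-zeta basis close partners borrow each other's basis functions, and that lowers both the complex and the transition state by a few kcal/mol against the separated molecules. For the same saddle point the calculation gives a 6.7 kcal/mol barrier in electronic energy above the complex of the two partners at ωB97M-V/def2-TZVP//B3LYP-D3(BJ)/def2-SVP in the gas phase.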